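`COc1ccc([C:6]2=[C:4](C(F)(F)F)[CH2:5][O:2][C:7](=O)[CH2:9]2)cc1`

Look at the six-membered ring of the starting material. C6 carries a methoxyphenyl group, C4 carries a trifluoromethyl group, and these two carbons share the ring's double bond. C5 is a methylene group between C4 and O2. C7 is the carbonyl carbon, bonded to O2 and to C9, and C9 is a second methylene group, bonded back to C6.

The step as drawn is `COc1ccc([C:6]2=[C:4](C(F)(F)F)[CH2:5][O:2][C:7](=O)[CH2:9]2)cc1>>COc1ccc([C:6]([C:4](C(F)(F)F)=[CH2:5])=[CH2:9])cc1.O=[C:7]=[O:2]`. Reading across the arrow, C9-C7 and C5-O2 break, and C7 and O2 leave as part of carbon dioxide. O2-C7 rises to a double bond, C9-C6 rises to a double bond and C4-C5 rises to a double bond, while C6-C4 drops to a single bond. C9 and C5 become the two methylene ends of the diene, and C6 and C4 keep their groups. The step drawn here, read from left to right, is a retro-hetero-Diels-Alder loss of carbon dioxide from a 3,6-dihydro-2-pyranone to a diene.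

A chemist planning to use this step has plain questions. How high is the barrier to losing carbon dioxide, and how much does that number depend on the level chosen? How far apart in energy do the two sides of the arrow lie? The saddle point and the minima on both sides were optimised once, at B3LYP-D3(BJ)/def2-SVP, and each other level is a single point on those structures. The level is B3LYP-D3(BJ)/def2-SVP in the gas phase and the energies are given in electronic energy, unless something else is named; a barrier is counted from the reactant at its lowest located minimum.

Take the shifts before the barriers themselves. Two of the levels differ in basis set alone. For the first of this pair, set against B3LYP-D3(BJ)/def2-SVP, M06-2X/6-311+G(d,p)//B3LYP-D3(BJ)/def2-SVP raises the barrier, counted from the reactant at its lowest located minimum, by 6.9 kcal/mol, both in electronic energy in the gas phase. For the second, set against B3LYP-D3(BJ)/def2-SVP, M06-2X/6-31G(d)//B3LYP-D3(BJ)/def2-SVP raises the barrier, counted from the reactant at its lowest located minimum, by 9.4 kcal/mol, both in electronic energy in the gas phase. Three further levels share one basis set. Among these three, set against B3LYP-D3(BJ)/def2-SVP, PBE0-D3(BJ)/def2-TZVP//B3LYP-D3(BJ)/def2-SVP raises the barrier, counted from the reactant at its lowest located minimum, by 3.2 kcal/mol, both in electronic energy in the gas phase. Next in the row, set against B3LYP-D3(BJ)/def2-SVP, ωB97M-V/def2-TZVP//B3LYP-D3(BJ)/def2-SVP raises the barrier, counted from the reactant at its lowest located minimum, by 6.4 kcal/mol, both in electronic energy in the gas phase. Closing the row, set against B3LYP-D3(BJ)/def2-SVP, ωB97X-D/def2-TZVP//B3LYP-D3(BJ)/def2-SVP raises the barrier, counted from the reactant at its lowest located minimum, by 5.7 kcal/mol, both in electronic energy in the gas phase.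

Now the barrier heights, with the geometry's own level at the head and the others in that same order. With the saddle point and the minima on both sides kept as optimised at B3LYP-D3(BJ)/def2-SVP, the barrier in electronic energy above the reactant at its lowest located minimum in the gas phase comes to 36.9 kcal/mol at B3LYP-D3(BJ)/def2-SVP, 43.7 kcal/mol at M06-2X/6-311+G(d,p), 46.3 kcal/mol at M06-2X/6-31G(d), 40.1 kcal/mol at PBE0-D3(BJ)/def2-TZVP, 43.3 kcal/mol at ωB97M-V/def2-TZVP and 42.5 kcal/mol at ωB97X-D/def2-TZVP.

That leaves the two sides of the arrow: the ring `COc1ccc(C2=C(C(F)(F)F)COC(=O)C2)cc1` against the diene `C=C(C(=C)C(F)(F)F)c1ccc(OC)cc1` and carbon dioxide `O=C=O`. The row opens with a reaction energy in electronic energy between the separate, relaxed molecules of the two sides at B3LYP-D3(BJ)/def2-SVP in the gas phase that comes to 3.9 kcal/mol. Second stands a reaction energy in electronic energy between the separate, relaxed molecules of the two sides at M06-2X/6-311+G(d,p)//B3LYP-D3(BJ)/def2-SVP in the gas phase that comes to 1.6 kcal/mol. Third comes a reaction energy in electronic energy between the separate, relaxed molecules of the two sides at M06-2X/6-31G(d)//B3LYP-D3(BJ)/def2-SVP in the gas phase that comes to 7.9 kcal/mol. Fourth stands a reaction energy in electronic energy between the separate, relaxed molecules of the two sides at PBE0-D3(BJ)/def2-TZVP//B3LYP-D3(BJ)/def2-SVP in the gas phase that comes to 5.3 kcal/mol. Fifth comes a reaction energy in electronic energy between the separate, relaxed molecules of the two sides at ωB97M-V/def2-TZVP//B3LYP-D3(BJ)/def2-SVP in the gas phase that comes to 1.8 kcal/mol. The row closes with a reaction energy in electronic energy between the separate, relaxed molecules of the two sides at ωB97X-D/def2-TZVP//B3LYP-D3(BJ)/def2-SVP in the gas phase that comes to 0.5 kcal/mol.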